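The forecaster had the drawn structures, the bonds that change, the level and the medium, and it had no number from the calculation. The step as drawn: `O(c1cc2c(n(cn2)-c2cc(c(s2)[C@:8]([O-:11])(OCC(F)(F)F)[NH2+:5]CCC)OCc2ccccc2)cc1OC)C.c1[nH:9][c:10](ccc1)=[O:6]>>c1(ccccc1)COc1cc(-n2cnc3cc(OC)c(OC)cc32)sc1[C@@:8]([OH:11])([NH:5]CCC)OCC(F)(F)F.c1[n:9][c:10]([OH:6])ccc1`. In kind, the step is a proton relay by way of 2-pyridone that turns a zwitterionic tetrahedral adduct into the neutral one.

In the substrate, N5 is an ammonium nitrogen that carries a propyl group and is bonded to C8, and O11 on that same carbon bears the negative charge. C8 also carries a trifluoroethoxy group and a thiophene ring. The pyridone has H9 on N9 and O6 double-bonded to C10. O11-H9 and H5-O6 form, while N5-H5 and N9-H9 break.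

The forecaster reasoned that the charge-separated substrate would be very high in energy in the gas phase. It argued that neutralising that charge should release a great deal of energy, even after paying for the hydroxypyridine form, which it mistook for the less favourable tautomer; in the gas phase that form is slightly more stable than the pyridone. The forecaster inferred a strongly downhill step and a barrier to match. To the forecaster the strongly basic O11 would pull H9 first, so the N9-H9 bond should be largely broken at the transition state. O11-H9 should then be close to a slightly stretched hydroxyl bond. The forecaster pictured the pyridone turning pyridonate-like, and that should make O6 more basic. O6 would then draw H5 off N5. The highest point should come as H5 starts to move in earnest, with N5-H5 stretched past a normal ammonium bond.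

Behind energies and structures stands OrbMol v2, a neural network potential. For the energies, barriers start from the starting minimum, as gas-phase electronic energy; at the start of the path the molecules lie together as one complex. Over the whole step the calculation returns a -1.5 kcal/mol reaction energy, between the two end minima, where the products remain together as one complex. At this level, and between these minima, the step is less downhill than the forecaster expected. The climb to the saddle point comes out as a barrier of 6.6 kcal/mol. The blind forecast of 3.0 kcal/mol for the barrier came out 3.6 kcal/mol too low. The start is one located arrangement of the partners, in one conformer, which need not be the lowest.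

Now H9, the hydrogen that the pyridone gives up. The reactant has N9-H9 at 1.05 Å at the start of the path. Around H9 the computed structure then has N9-H9 of length 1.38 Å at the saddle point and an O11-H9 distance of 1.13 Å at the saddle point. The guess of 1.10 Å for O11-H9 lay 0.03 Å too short. The product has O11-H9 measuring 0.99 Å at the end of the path.

The Wiberg bond orders are those of GFN2-xTB. Around H9 they give N9-H9 with a bond order of 0.34 at the saddle and O11-H9 with a bond order of 0.52. Around H5 they give N5-H5 with a bond order of 0.62 and H5-O6 with a bond order of 0.26. The two carbon-oxygen bonds in the same structure show C8-O11 with a bond order of 1.11 and O6-C10 with a bond order of 1.35.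

Now H5, the hydrogen that the ammonium nitrogen gives up. The reactant has N5-H5 measuring 1.05 Å in the path's first minimum, and the product has H5-O6 of length 1.00 Å at the end of the path. Around this hydrogen the computed structure has an H5-O6 separation of 1.40 Å at the saddle and an N5-H5 distance of 1.14 Å at the transition state. The guess of 1.20 Å for N5-H5 lay 0.06 Å too long. The potential stands in for ωB97M-V in def2-TZVPD. To match DFT on like steps, the energy of the saddle point was lowered by three tenths of a kcal/mol. Electronic energies include no zero-point energy, and a hydrogen moves in this step.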